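A: Read the groups around the reacting atoms in `O=[S:8]1(=O)[CH2:3][C:2](Cl)=[C:4](OC(F)(F)F)[CH2:6]1>>O=[S:8]=O.FC(F)(F)O[C:4]([C:2](Cl)=[CH2:3])=[CH2:6]`. S8 carries two oxo oxygens and is bonded to two methylene carbons, C3 and C6. C3 is joined to C2, which bears the chlorine; C6 is joined to C4, which bears the trifluoromethoxy group. C2 and C4 are linked by the one carbon-carbon double bond of the ring.

B: What is the ring as drawn?

A: Five-membered: S8, C3, C2, C4, C6. Each methylene carbon stands between the sulfur and a carbon of the double bond.

B: Do the two substituents sit on reacting atoms?

A: Yes, both sit on the inner carbons, C2 and C4, and the methylene carbons carry only hydrogens. The bonds to the chlorine and to the oxygen of the trifluoromethoxy group are the same on both sides of the arrow.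

B: Which bonds have to go?

A: C3-S8 and C6-S8 break. S8 leaves with its two oxygens as sulfur dioxide, `O=S=O`.

B: What becomes of the four carbons?

A: They stay as a chain: C3, C2, C4, C6. C3-C2 rises to a double bond, C4-C6 rises to a double bond, and C2-C4 drops to a single bond. The product is the open diene `[CH2:3]=[C:2](Cl)[C:4](=[CH2:6])OC(F)(F)F`, with the chlorine on C2, the trifluoromethoxy group on C4 and a methylene at each end.

B: Does a bond form between atoms that were apart?

A: No. One molecule goes in and two come out; two bonds break and three change their order.

B: How high is the pass between the ring and the two products?

A: No structure was relaxed in a solvent: each number there rests on single points at the gas-phase geometries and is set against the gas phase; energies are electronic, at B3LYP-D3(BJ)/def2-SVP, the barrier counted from the minimum at the reactant end of the path; 0.5 kcal/mol or less counts as about the same. For the departure of S8 from the ring, the calculation gives a barrier of 20.0 kcal/mol in the gas phase.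

B: In acetonitrile the conductor-like model raises the barrier by 0.5 kcal/mol and SMD raises it by 0.6 kcal/mol: the first counts as about the same as in the gas phase.

A: In toluene the conductor-like model raises the barrier by 0.4 kcal/mol and SMD raises it by 0.5 kcal/mol: both count as about the same as in the gas phase.

B: The two oxygens on S8 stay on the sulfur in the product as drawn.

A: Between the two solvents in the conductor-like model the barrier differs by 0.1 kcal/mol, which counts as about the same.

B: By charge is meant the IAO charge.

A: The labelled atoms are S8, the methylene carbons C3 and C6, and the ring carbons C2 and C4; at them C3-S8 and C6-S8 break, C3-C2 and C4-C6 rise to double bonds, and C2-C4 drops to a single bond. The labelled atoms bear 0.63 e less charge, whatever its sign, at the transition state than at the reactant end of the path. Take 100 steps computed alike whose labelled atoms bear over 0.10 e less charge, signs aside, at the transition state: acetonitrile in the conductor-like model lowers the barrier in 31 of them, leaves it about the same in 36 and raises it in 33; this step is among the 36 with about the same barrier; in SMD acetonitrile raises this step's barrier. With the geometries unchanged, a better level, ωB97M-V/def2-TZVP, gives this step a gas-phase barrier of 34.3 kcal/mol.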